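`C/[C:1](=[CH:4]\O)[CH:6](C)[CH:9]=[CH2:3]`

Three bonds are made or broken as drawn: C3-H4 forms, H4-C4 breaks, and C6-C1 breaks. The starting molecule is `C/[C:1](=[CH:4]\O)[CH:6](C)[CH:9]=[CH2:3]`, in which C4 carries the hydroxyl group and H4, C1 is joined to C6, and C6 is joined through C9 to the terminal methylene carbon C3.

What do these changes leave behind? Cutting C6-C1 splits the skeleton into two molecules. C1 and C4 stay in `C[C:1]#[C:4]O`, where C4-C1 is drawn as a triple bond. C6, C9 and C3 go into `C/[CH:6]=[CH:9]\[CH3:3]`. There C9-C6 rises to a double bond, C3-C9 drops to a single bond, and C3 carries the former H4.

How are the reacting atoms arranged while this happens? H4 travels from C4 to C3, and the chain C4, C1, C6, C9, C3 links the two ends. At the saddle point the reacting atoms form a ring of six atoms.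

From where are the energies counted? One convention applies throughout: unless something else is named, an energy here is an electronic energy at B3LYP-D3(BJ)/def2-SVP in the gas phase, and a barrier is counted from the minimum at the reactant end of the path. That is also the level at which the saddle point and the minima on both sides were optimised.

How high is the saddle point at the level of its own geometry? The calculation gives a barrier of 75.2 kcal/mol in electronic energy above the minimum at the reactant end of the path at B3LYP-D3(BJ)/def2-SVP in the gas phase. For the two fragments at the other end of the path it gives a reaction energy of 40.6 kcal/mol in electronic energy between the minima at the two ends of the path at B3LYP-D3(BJ)/def2-SVP in the gas phase.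

What happens to these values when the next functional is applied to the same structures? The calculation gives a barrier of 79.0 kcal/mol in electronic energy above the minimum at the reactant end of the path at M06-2X/def2-TZVP//B3LYP-D3(BJ)/def2-SVP in the gas phase. As for the shift, going from B3LYP-D3(BJ)/def2-SVP to M06-2X/def2-TZVP//B3LYP-D3(BJ)/def2-SVP, in electronic energy in the gas phase, raises the barrier, counted from the minimum at the reactant end of the path, by 3.8 kcal/mol. The fragmentation itself comes out with a reaction energy of 37.9 kcal/mol in electronic energy between the minima at the two ends of the path at M06-2X/def2-TZVP//B3LYP-D3(BJ)/def2-SVP in the gas phase.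

And with the third functional? Here the calculation gives a barrier of 81.1 kcal/mol in electronic energy above the minimum at the reactant end of the path at ωB97M-V/def2-TZVP//B3LYP-D3(BJ)/def2-SVP in the gas phase. The accompanying value for the fragmentation is a reaction energy of 40.3 kcal/mol in electronic energy between the minima at the two ends of the path at ωB97M-V/def2-TZVP//B3LYP-D3(BJ)/def2-SVP in the gas phase. Against the level of the geometry, going from B3LYP-D3(BJ)/def2-SVP to ωB97M-V/def2-TZVP//B3LYP-D3(BJ)/def2-SVP, in electronic energy in the gas phase, raises the barrier, counted from the minimum at the reactant end of the path, by 5.9 kcal/mol.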